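The reactant `Nc1cc([NH2:6])[nH:2]c1` is a five-membered ring whose nitrogen N2 carries the hydrogen H2. The carbon next to N2 bears the amino group N6, and a further amino group sits on a ring carbon away from the reacting atoms. In the product `Nc1c[c-]([NH3+:6])[n:2]c1` the former H2 stands on N6, which is drawn as an ammonium group with a positive formal charge, while the ring carbon that holds it is drawn with a negative formal charge and N2 is left bare. The step is therefore the transfer of one hydrogen between two nitrogen atoms that are joined through a single carbon. The bond N2-H2 breaks, and the bond N6-H2 forms.

The saddle point of this transfer and the minima on both sides of it were optimised at B3LYP-D3(BJ)/def2-SVP, in the gas phase. Every other level enters as a single-point energy on those structures. Three questions are open. How high is the barrier of the hydrogen transfer? How does that number differ when the energies of the same set of structures are taken at another level? And what is the reaction energy at each of these levels?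

An energy needs a convention: barriers are counted from the minimum at the reactant end of the path; unless something else is named they are given in electronic energy, in the gas phase, at B3LYP-D3(BJ)/def2-SVP.

The shift comes before the barriers. For this saddle point the calculation finds that, in electronic energy in the gas phase, the change from B3LYP-D3(BJ)/def2-SVP to B3LYP/def2-SVP//B3LYP-D3(BJ)/def2-SVP moves the barrier, counted from the minimum at the reactant end of the path, by 0.1 kcal/mol, which counts as about the same.

Then the barriers themselves, beginning with the geometry's own level. The transfer of H2 from N2 to N6 has a barrier in electronic energy above the minimum at the reactant end of the path at B3LYP-D3(BJ)/def2-SVP in the gas phase that comes to 52.0 kcal/mol. The single points that come next yield a barrier in electronic energy above the minimum at the reactant end of the path at B3LYP/def2-SVP//B3LYP-D3(BJ)/def2-SVP in the gas phase that comes to 51.8 kcal/mol. For the remaining level the computed result is a barrier in electronic energy above the minimum at the reactant end of the path at ωB97M-V/def2-TZVP//B3LYP-D3(BJ)/def2-SVP in the gas phase that comes to 53.0 kcal/mol.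

The reaction energies come in the same order of levels. The step from the reactant to the charge-separated product has a 39.7 kcal/mol reaction energy in electronic energy between the minima at the two ends of the path at B3LYP-D3(BJ)/def2-SVP in the gas phase. Next stands a 39.6 kcal/mol reaction energy in electronic energy between the minima at the two ends of the path at B3LYP/def2-SVP//B3LYP-D3(BJ)/def2-SVP in the gas phase. The series closes with a 38.0 kcal/mol reaction energy in electronic energy between the minima at the two ends of the path at ωB97M-V/def2-TZVP//B3LYP-D3(BJ)/def2-SVP in the gas phase.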